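I start with the drawing: `C/[N+:5]([CH2-:3])=[CH:9]/[C:4](C)=O.COC[C:7]#[CH:1]>>COC[C:7]1=[CH:1][CH2:3][N:5](C)[C@H:9]1[C:4](C)=O`. C9 carries an acetyl group and one hydrogen. C3 is a bare methylene end. N5 sits between them and bears a methyl group. On the other partner, C7 carries the methoxymethyl group and C1 carries only hydrogen.

As drawn, from left to right, this step is a 1,3-dipolar cycloaddition of an azomethine ylide to an alkyne.

Two bonds form: C9-C7 and C3-C1. C7-C1 is drawn triple on the left and double on the right, and N5-C9 goes from double to single. The product holds one five-membered ring.

Now the barrier. The forecaster reasoned that the acetyl group on C9 delocalized the negative charge of the ylide. It reasoned that such a dipole would be less reactive than a bare one. An alkyne should also be a poorer partner than an electron-poor alkene. The barrier would then sit a bit above that of an unstabilized ylide. For the whole step, the forecaster argued that two strong carbon-carbon sigma bonds and a ring double bond would outweigh the lost triple bond and the weak bonding of the ylide.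

I need a convention before any number. Unless something else is named, an energy here is an electronic energy at ωB97M-V/def2-TZVP on geometries from B3LYP-D3(BJ)/def2-SVP in the gas phase and a barrier is counted from the separated molecules. The calculation finds a 4.6 kcal/mol barrier in electronic energy above the separated molecules at ωB97M-V/def2-TZVP//B3LYP-D3(BJ)/def2-SVP in the gas phase. The blind forecast of 9.0 kcal/mol for the barrier in electronic energy above the separated molecules at ωB97M-V/def2-TZVP//B3LYP-D3(BJ)/def2-SVP in the gas phase proved 4.4 kcal/mol too high.

I go on to zero-point energy. With that term I get a 5.6 kcal/mol barrier in electronic energy with zero-point energy above the separated molecules at ωB97M-V/def2-TZVP//B3LYP-D3(BJ)/def2-SVP in the gas phase. Enthalpy is the next kind. Here I read a 5.2 kcal/mol barrier in enthalpy above the separated molecules at ωB97M-V/def2-TZVP//B3LYP-D3(BJ)/def2-SVP in the gas phase.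

The quantity that fixes the rate is the gap between the saddle point and its starting point, with all thermal terms counted in. The calculation places an 18.3 kcal/mol barrier in free energy (harmonic, 1 atm) above the separated molecules at ωB97M-V/def2-TZVP//B3LYP-D3(BJ)/def2-SVP in the gas phase. The treatment of low modes comes next. Swapping it in leaves me with an 18.9 kcal/mol barrier in free energy (low modes after Grimme, 1 atm) above the separated molecules at ωB97M-V/def2-TZVP//B3LYP-D3(BJ)/def2-SVP in the gas phase. Then the standard state. With the harmonic treatment I now have a 16.4 kcal/mol barrier in free energy (harmonic, 1 M) above the separated molecules at ωB97M-V/def2-TZVP//B3LYP-D3(BJ)/def2-SVP in the gas phase. The Grimme treatment on that same state comes to a 17.0 kcal/mol barrier in free energy (low modes after Grimme, 1 M) above the separated molecules at ωB97M-V/def2-TZVP//B3LYP-D3(BJ)/def2-SVP in the gas phase.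

Every count up to here started from the separated molecules. The two partners also form a complex at the reactant end of the path. That complex is a second zero. Counted from it, the calculation shows a 10.7 kcal/mol barrier in electronic energy above the complex of the two partners at ωB97M-V/def2-TZVP//B3LYP-D3(BJ)/def2-SVP in the gas phase. Counted from the complex of the two partners the barrier in electronic energy at B3LYP-D3(BJ)/def2-SVP in the gas phase is 7.6 kcal/mol higher than counted from the separated molecules. One caution: in a basis of this size each partner borrows the other's basis functions once the two are close, which lowers the complex and the transition state by a few kcal/mol against the separated molecules (basis-set superposition). From the same complex the calculation reports a 13.5 kcal/mol barrier in free energy (harmonic, 1 atm) above the complex of the two partners at ωB97M-V/def2-TZVP//B3LYP-D3(BJ)/def2-SVP in the gas phase.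

Last question: where does the step lead? The path has a -66.4 kcal/mol reaction energy in electronic energy between the minima at the two ends of the path at ωB97M-V/def2-TZVP//B3LYP-D3(BJ)/def2-SVP in the gas phase. It also has a -62.8 kcal/mol reaction energy in electronic energy between the minima at the two ends of the path at B3LYP-D3(BJ)/def2-SVP in the gas phase. The step shows a -73.2 kcal/mol reaction energy in electronic energy between the separate, relaxed molecules of the two sides at ωB97M-V/def2-TZVP//B3LYP-D3(BJ)/def2-SVP in the gas phase. The blind forecast of -58.0 kcal/mol for the reaction energy in electronic energy between the separate, relaxed molecules of the two sides at ωB97M-V/def2-TZVP//B3LYP-D3(BJ)/def2-SVP in the gas phase proved 15.2 kcal/mol too high.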